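A: Three bonds are at stake in `Fc1cccc[c:6]1[S@@+:3]([CH2-:9])[CH2:4][CH3:1]>>Fc1cccc[c:6]1[S:3][CH3:9].[CH2:4]=[CH2:1]`: H1-C9 forms, H1-C1 breaks and C4-S3 breaks.

B: Where do those atoms sit in the drawn reactant?

A: S3 carries the positive charge and three carbons: the methylene C9, which carries the negative charge, the ethyl methylene C4, and the ring carbon C6. The ring has its fluorine on the carbon next to C6. C1 is the methyl end of the ethyl group, and H1 is one of its hydrogens.

B: And where do they end up?

A: H1 moves from C1 to C9, and C9 becomes the methyl carbon on S3 in `CSc1ccccc1F`. C4 and C1 leave as `[CH2:4]=[CH2:1]`. C1-C4 rises to a double bond.

B: What do we call the step, then?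

A: As drawn, from left to right, this step is an alpha',beta elimination of a free sulfonium ylide over five centres, the ylide carbon taking the beta hydrogen, giving an alkene and a sulfide.

B: Where was the geometry found?

A: The saddle point and the minima on both sides were optimised at B3LYP-D3(BJ)/def2-SVP. Every other level is a single point on those geometries.

B: Then two questions are open. How high is the climb to that saddle point, and how far does the number differ from level to level?

A: We need a convention for that. Energies are given in electronic energy at B3LYP-D3(BJ)/def2-SVP in the gas phase and a barrier is counted from the reactant at its lowest located minimum, unless something else is named.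

B: Shifts first, please. What does going to each of the other levels do to the barrier?

A: Take the single points one at a time, one basis set and then the other. From B3LYP-D3(BJ)/def2-SVP to B3LYP/6-31G(d)//B3LYP-D3(BJ)/def2-SVP the barrier, counted from the reactant at its lowest located minimum, moves by 0.9 kcal/mol: the two values count as about the same; both barriers are in electronic energy in the gas phase.

B: And the next one?

A: From B3LYP-D3(BJ)/def2-SVP to B3LYP/def2-SVP//B3LYP-D3(BJ)/def2-SVP the barrier, counted from the reactant at its lowest located minimum, moves by 0.1 kcal/mol: the two values count as about the same; both barriers are in electronic energy in the gas phase.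

B: That leaves the level with a different functional and a different basis set.

A: From B3LYP-D3(BJ)/def2-SVP to ωB97X-D/def2-TZVP//B3LYP-D3(BJ)/def2-SVP the barrier, counted from the reactant at its lowest located minimum, rises by 7.1 kcal/mol; both barriers are in electronic energy in the gas phase.

B: Now the barriers themselves, in that same order of levels, with the geometry's own level at the head.

A: With the saddle point and the minima on both sides kept as optimised at B3LYP-D3(BJ)/def2-SVP, the barrier in electronic energy above the reactant at its lowest located minimum in the gas phase comes to 14.4 kcal/mol at B3LYP-D3(BJ)/def2-SVP, 15.3 kcal/mol at B3LYP/6-31G(d), 14.3 kcal/mol at B3LYP/def2-SVP and 21.5 kcal/mol at ωB97X-D/def2-TZVP.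

B: How far apart do the two sides of the step lie, once the sulfide and the alkene are separate molecules?

A: The geometry's own level gives a -27.8 kcal/mol reaction energy at B3LYP-D3(BJ)/def2-SVP in the gas phase, in electronic energy, between the separate, relaxed molecules of the two sides.

B: And the single points, in the same order?

A: Here the calculation has a -35.4 kcal/mol reaction energy at B3LYP/6-31G(d)//B3LYP-D3(BJ)/def2-SVP in the gas phase, in electronic energy, between the separate, relaxed molecules of the two sides. Next comes a -34.3 kcal/mol reaction energy at B3LYP/def2-SVP//B3LYP-D3(BJ)/def2-SVP in the gas phase, in electronic energy, between the separate, relaxed molecules of the two sides. The remaining level gives a -25.7 kcal/mol reaction energy at ωB97X-D/def2-TZVP//B3LYP-D3(BJ)/def2-SVP in the gas phase, in electronic energy, between the separate, relaxed molecules of the two sides.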